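What changes between the two sides of this step, `Fc1cccc(/[CH:3]=[CH:5]/[CH2:4][S:6][C:7]#[N:8])c1>>Fc1cccc([C@@H:3]([N:8]=[C:7]=[S:6])[CH:5]=[CH2:4])c1`?

Let us start with what is attached to the reacting atoms. On the left, in `[N:8]#[C:7][S:6][CH2:4]/[CH:5]=[CH:3]/c1cccc(F)c1`, C3 carries one hydrogen and a benzene ring with a fluorine meta to the chain, and it is double-bonded to C5. C5 carries one hydrogen and is joined to C4, a methylene carbon. C4 is bonded to S6, and S6 bears the cyano group, in which C7 is triple-bonded to N8. On the right, in `[CH2:4]=[CH:5][C@H:3]([N:8]=[C:7]=[S:6])c1cccc(F)c1`, C3 is a stereocentre drawn in one configuration, and its four partners are hydrogen, the fluorinated ring, N8 and C5.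

The step drawn here, read from left to right, is a [3,3]-sigmatropic rearrangement of an allylic cyanate or thiocyanate to an isocyanate or isothiocyanate.

The new bond on the product side is N8-C3, and the bond that is gone is S6-C4. C5-C3 drops to a single bond and C4-C5 rises to a double bond, and C4 is now the terminal methylene of a vinyl group on C3. N8-C7 is triple on the left and double on the right, and C7-S6 rises to a double bond, so N8, C7 and S6 make up the isothiocyanate group, bound to C3 through N8.

Both levels are run on one set of geometries, from B3LYP-D3(BJ)/def2-SVP; a reaction energy is the difference between the reactant and the product, each at its lowest located minimum; all energies are electronic energies in the gas phase.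

From B3LYP-D3(BJ)/def2-SVP to ωB97M-V/def2-TZVP this step's reaction energy goes from -5.9 kcal/mol to -0.2 kcal/mol: the reaction energy shifts by +5.7 kcal/mol.

Among the 378 steps counted for this class, the median shift is +5.6 kcal/mol and eight of ten fall between +2.3 kcal/mol and +8.8 kcal/mol; this step, one of those counted, lies inside that span.

As to a further step of the class, its reaction energy at B3LYP-D3(BJ)/def2-SVP plus 5.6 kcal/mol stands for the one at ωB97M-V/def2-TZVP, with a margin of 3.3 kcal/mol, as far as that span reaches from the median; such a margin covers the move from one level to the other and says nothing of the error left at the second.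

This step by the rule: -5.9 kcal/mol plus 5.6 kcal/mol comes to -0.3 kcal/mol, against -0.2 kcal/mol at ωB97M-V/def2-TZVP; 0.1 kcal/mol apart, inside the margin.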